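`N/[CH:4]=[CH:7]/[C:8](=O)[CH3:1]`

Notes on a methyl shift, reading the drawing first. On C4 sit the amino group and one hydrogen, and C4 is double-bonded to C7, which bears one hydrogen. C7 is joined to C8, and C8 carries the carbonyl oxygen and the methyl carbon C1. C1 is a plain methyl carbon with three hydrogens and no multiple bond. The amino group and the methyl start out on opposite ends of a chain of three carbons: C4, C7 and C8.

The reaction as drawn: `N/[CH:4]=[CH:7]/[C:8](=O)[CH3:1]>>N[C@H:4]([CH:7]=[C:8]=O)[CH3:1]`.

Comparing the two sides, C1 is bonded to C8 on the left and to C4 on the right. So C1-C4 forms and C1-C8 breaks. Along the chain, C8-C7 rises to a double bond and C7-C4 drops to a single bond. C8 becomes the middle carbon of a ketene, with double bonds to C7 and to oxygen. C4 now carries four different groups: amino, hydrogen, C1 and C7. At the transition state the reacting atoms form a ring of four atoms: C1, C4, C7 and C8.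

What should it take to carry a methyl across this chain? The forecaster reasoned that no intermediate could be trapped on the way. The forecaster argued that C1 would have to pass from C8 to C4 in a single transition state, attached to both carbons at once. It reasoned that a methyl carbon would have no pi system to delocalize the transient bonding. It thought that the migrating group would behave almost like a detached fragment bridging two carbons. The forecaster expected the cost to resemble partial homolysis of a carbon-carbon bond. It thought that the ketene would be less stable than the conjugated ketone, and that this uphill change would raise the barrier further. The forecaster expected a single-stage path with both bond changes running in concert. A central transition state was expected as well.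

Now the calculation. What follows is electronic energy at B3LYP-D3(BJ)/def2-SVP in the gas phase wherever nothing else is named, with each barrier counted from the minimum at the reactant end of the path. By bond order is meant the Wiberg bond order in the IAO basis, by charge the IAO charge.

The atom to follow is C1, with its distances to C4 and C8. At 1% of the stretch of the path in which the bonds change the electronic energy at B3LYP-D3(BJ)/def2-SVP in the gas phase is 42.8 kcal/mol above the minimum at the reactant end of the path, with C1-C4 at 2.47 Å (bond order 0.01), C1-C8 at 1.70 Å (0.89).

Where along this stretch does the saddle point lie? The transition state lies at 45% of the stretch of the path in which the bonds change. The blind forecast that the transition state would be central holds: judged by how far the bond changes have come, the transition state is central.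

How high does it stand? The calculation finds a barrier of 72.2 kcal/mol in electronic energy above the minimum at the reactant end of the path at B3LYP-D3(BJ)/def2-SVP in the gas phase. Next to it stands a barrier of 74.0 kcal/mol in electronic energy above the minimum at the reactant end of the path at ωB97M-V/def2-TZVP//B3LYP-D3(BJ)/def2-SVP in the gas phase. On the height, the blind forecast of 68.0 kcal/mol for the barrier in electronic energy above the minimum at the reactant end of the path at B3LYP-D3(BJ)/def2-SVP in the gas phase was 4.2 kcal/mol too low.

Back to the atoms: the same two distances at C1 again, now with their bond orders in the middle of the action. At 49% of the stretch of the path in which the bonds change the electronic energy at B3LYP-D3(BJ)/def2-SVP in the gas phase is 71.8 kcal/mol above the minimum at the reactant end of the path, with C1-C4 at 2.20 Å (bond order 0.43), C1-C8 at 2.12 Å (0.33). The point at 49% of that stretch is not the path's end: its energy stands 54.7 kcal/mol above the minimum at the product end of the path. The whole step has a reaction energy of 17.1 kcal/mol in electronic energy between the minima at the two ends of the path at B3LYP-D3(BJ)/def2-SVP in the gas phase.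

Does the path run through one stage or through several? The blind forecast that the path would run in one stage holds: along the path the bonds change in one stage.

Do the bonds change together or one after the other? C1-C4 is half changed at 54% of the stretch of the path in which the bonds change, and C1-C8 is half changed at 39% of that stretch. The blind forecast that the two bonds would change together along the path has the numbers leaning against it: they put the breaking of C1-C8 ahead, though not by enough on every measure for a firm call.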